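The ring to watch is the one the reacting atoms form at the saddle point of `CC[N:3]=[N+:1]=[N-:5].Fc1ccccc1[C:9]#[CH:6]>>CC[n:3]1[n:1][n:5][c:9](-c2ccccc2F)[cH:6]1`: five atoms, N3, N1, N5, C9 and C6. As drawn, from left to right, this step is a 1,3-dipolar cycloaddition of an azide to an alkyne. Reading the drawing: the ethyl group stands on N3, N1 carries the formal plus charge and N5 the formal minus charge. On the alkyne, C9 carries the fluorophenyl ring and C6 its hydrogen. Two bonds form, N3-C6 and N5-C9, and they close the ring of the product `CCn1cc(-c2ccccc2F)nn1`.

The saddle point and the minima on both sides were optimised at B3LYP-D3(BJ)/def2-SVP, and each other level below is a single point on those structures. Open points for later me: how high is the saddle point above the separated molecules at each level? What is the reaction energy at each? How far apart do the levels land, with and without the dispersion term?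

Here the level is B3LYP-D3(BJ)/def2-SVP in the gas phase, energies are told in electronic energy and a barrier is measured from the separated molecules, save where something else is named. Starting from the level of the structures, the calculation has a barrier of 14.5 kcal/mol in electronic energy above the separated molecules at B3LYP-D3(BJ)/def2-SVP in the gas phase. Next by name comes a barrier of 20.4 kcal/mol in electronic energy above the separated molecules at B3LYP/def2-SVP//B3LYP-D3(BJ)/def2-SVP in the gas phase. The third level yields a barrier of 19.7 kcal/mol in electronic energy above the separated molecules at ωB97M-V/def2-TZVP//B3LYP-D3(BJ)/def2-SVP in the gas phase.

Now the product side, in the same order of levels. For the level of the structures, the step has a reaction energy that comes to -78.4 kcal/mol in electronic energy between the separate, relaxed molecules of the two sides at B3LYP-D3(BJ)/def2-SVP in the gas phase. Next comes a reaction energy that comes to -72.7 kcal/mol in electronic energy between the separate, relaxed molecules of the two sides at B3LYP/def2-SVP//B3LYP-D3(BJ)/def2-SVP in the gas phase. The third level yields a reaction energy that comes to -78.1 kcal/mol in electronic energy between the separate, relaxed molecules of the two sides at ωB97M-V/def2-TZVP//B3LYP-D3(BJ)/def2-SVP in the gas phase.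

Last come the shifts against the level of the structures, with the dispersion term first. At B3LYP-D3(BJ)/def2-SVP, in electronic energy, the D3(BJ) dispersion term lowers the barrier, counted from the separated molecules, by 5.9 kcal/mol. Turning to the third level, with B3LYP-D3(BJ)/def2-SVP as the reference, ωB97M-V/def2-TZVP//B3LYP-D3(BJ)/def2-SVP gives a barrier, counted from the separated molecules, that is 5.2 kcal/mol higher, in electronic energy in the gas phase.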